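For `c1ccccc1-c1nc2c([nH]c(=O)n(c2=O)C[C:2]#[CH:3])[nH]1.c1cc(F)ccc1C[N:9]=[N+:6]=[N-:8]>>Fc1ccc(cc1)C[n:9]1[n:6][n:8][c:2]([cH:3]1)Cn1c([nH]c2[nH]c(-c3ccccc3)nc2c1=O)=O` the forecaster judged that neither partner was strongly activated. The reaction is a cycloaddition of an azide to a terminal alkyne that gives the 1,4-triazole. In the substrate, C3 bears the hydrogen and C2 bears the methylene group that joins the alkyne to a ring nitrogen. In the fluorobenzyl azide, N9 bears the benzyl carbon, N8 is the terminal nitrogen and N6 stands between them. The bonds that form are C3-N9 and C2-N8. In the product, C2, C3, N9, N6 and N8 make up one ring.

How high should the barrier be? The forecaster reasoned that a saturated methylene group kept the alkyne apart from the electron-poor heterocycle. It expected only a mild inductive pull on the alkyne and no conjugation. The fluorobenzyl group was thought to be insulated from the azide in the same manner. The forecaster expected that azide to behave much like a simple alkyl azide. The barrier should therefore resemble that of a small alkyl azide adding to a simple alkyne. The forecaster argued that the main cost would be the bending of the linear azide and the alkyne. Contact between the large aromatic partners might trim the barrier slightly. The forecaster assumed that the electronic barrier would sit below a free-energy value, with no thermal or entropic term in it.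

Which forming bond should be the shorter at the transition state, and how long should each be? The forecaster expected both to be long. It reasoned that C3-N9 would be shorter than C2-N8, because the substituent on C2 would obstruct the approach at that carbon. It thought that the terminal azide nitrogen would be the less committed end of the dipole.

How high is the barrier in the calculation? OrbMol v2 (a neural network potential) yielded structures and energies. The potential aims to copy ωB97M-V with def2-TZVPD. A small network taught on similar steps at the potential's target DFT level corrected both geometries and energies. The zero is the separate molecules, with gas-phase electronic energy. The drawn reaction comes with a -77.9 kcal/mol reaction energy between the separate, relaxed molecules of the two sides. For the climb itself, the computation finds a barrier that comes to 13.5 kcal/mol. The blind guess of 20.0 kcal/mol for the barrier came out 6.5 kcal/mol too high. The barrier belongs to a single starting conformer.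

What do the bonds look like at the saddle point? Charges and Wiberg bond orders were taken from GFN2-xTB. The two forming bonds appear as C3-N9 with a bond order of 0.28 in the transition structure and C2-N8 with a bond order of 0.26. The alkyne part has C3-C2 with a bond order of 2.57. The azide chain has N9-N6 with a bond order of 1.46 and N6-N8 with a bond order of 2.10.

How long are the two forming bonds? The finished ring has a C3-N9 distance of 1.35 Å at the path's end and C2-N8 at 1.36 Å at the path's end. Set beside those values, the saddle point has C3-N9 measuring 2.09 Å in the transition structure. The forecast of 2.10 Å for C3-N9 was 0.01 Å too long. The other forming bond appears as C2-N8 at 2.19 Å in the transition structure. The guess of 2.22 Å for C2-N8 turned out 0.03 Å too long.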